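I start with the drawings. The methyl member is `C[C:3]1=[C:1](C)[CH:6](O)[C:2]1=O`, the hydrogen member is `C[C:1]1=[CH:3][C:2](=O)[CH:6]1O`. Each is a ring of four carbons: C1, C3, C2 and C6. C6 carries a hydroxyl group. C2 is the carbonyl carbon. C1 carries a methyl group in both members. The one change sits on C3, a methyl group in one case and a hydrogen in the other.

What must happen? The C6-C2 bond breaks and the ring opens. For the methyl member the whole step is `C[C:3]1=[C:1](C)[CH:6](O)[C:2]1=O>>C[C:3](=[C:2]=O)/[C:1](C)=[CH:6]/O`. C3 is no end of the breaking bond. It is joined to C2, which is one end of it. I note that and move on.

Now the expectation from the structures alone. The forecaster reasoned that the hydroxyl group on C6 is shared by both members and would cancel in the comparison. The forecaster thought that a methyl group on C3 would give a little electron density to the growing ketene end. It also reasoned that two neighbouring methyl groups on the small ring would press on each other, and that the opening ring should ease this already at the transition state. Both effects were expected to help the methyl member, by a small margin.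

I need energies now. A word on convention: what follows is electronic energy at ωB97M-V/def2-TZVP on geometries from B3LYP-D3(BJ)/def2-SVP in the gas phase wherever nothing else is named, with each barrier counted from the minimum at the reactant end of the path. On the order of the two barriers: the blind forecast that the methyl member would have the lower barrier does not hold: the barrier in electronic energy above the minimum at the reactant end of the path at ωB97M-V/def2-TZVP//B3LYP-D3(BJ)/def2-SVP in the gas phase for the hydrogen member, 25.7 kcal/mol, is lower than that for the methyl member, 28.3 kcal/mol. The calculation finds that the barrier in electronic energy above the minimum at the reactant end of the path at ωB97M-V/def2-TZVP//B3LYP-D3(BJ)/def2-SVP in the gas phase of the methyl member lies 2.6 kcal/mol above that of the hydrogen member. On the size of the gap: the blind forecast of 1.5 kcal/mol for the gap by which the methyl member would lie below the other, both barriers taken in electronic energy above the minimum at the reactant end of the path at ωB97M-V/def2-TZVP//B3LYP-D3(BJ)/def2-SVP in the gas phase, came out 4.1 kcal/mol too large.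

Next I look at the transition states themselves. To fix the terms, the bond orders are of Wiberg's kind, in the IAO basis and the charges are IAO charges, at B3LYP-D3(BJ)/def2-SVP. In the calculation, the transition state is central in both members. Around the breaking bond, the two members are about the same in the C6-C2 distance, the charge on C6 and the charge on C2, all at the transition state.

Where does each step end? According to the calculation, the reaction energy in electronic energy between the minima at the two ends of the path at ωB97M-V/def2-TZVP//B3LYP-D3(BJ)/def2-SVP in the gas phase for the methyl member, 5.3 kcal/mol, is higher than that for the hydrogen member, 0.0 kcal/mol.

One more look, at the geometry's own level. There the calculation gives a 24.0 kcal/mol barrier in electronic energy above the minimum at the reactant end of the path at B3LYP-D3(BJ)/def2-SVP in the gas phase for the methyl member. Beside it stands a 21.7 kcal/mol barrier in electronic energy above the minimum at the reactant end of the path at B3LYP-D3(BJ)/def2-SVP in the gas phase for the hydrogen member.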